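In `C[Si:2]Cl.C1CC1[SiH3:1]>>C[Si@@H:2](Cl)[SiH2:1]C1CC1`, where does H1 stand between Si1 and Si2 at the transition state? The step drawn here, read from left to right, is an insertion of a silylene into the Si-H bond of a hydrosilane. The silylene in this step bears a chlorine atom on its silicon. Partner A is `C[Si:2]Cl`, which bears Si2, and partner B is `[SiH3:1]C1CC1`, which bears Si1 and H1.

In partner A, Si2 bears a methyl group and a chlorine atom, two substituents in all. Partner B carries a three-membered carbon ring on its silicon. Si1 bears three hydrogen atoms besides that ring, and H1 is one of them. Between the two sides of the drawing, the Si2-Si1 bond forms, the Si2-H1 bond forms and the Si1-H1 bond breaks. Si2 therefore ends with four substituents: the methyl group, the chlorine atom, Si1 and the former H1. The same H1 is bonded to Si1 on the left and to Si2 on the right. No bond to the methyl group, the chlorine atom or the ring changes. Several questions stand open. How long are the three bonds at the transition state? Do the changes pass through a single stage or through several? Which partner gives up electrons, and what does each partner pay to reach its transition-state shape?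

The optimised saddle point carries a single imaginary frequency of 375i cm-1. Its geometry has Si2-Si1 at 2.44 Å and Si2-H1 at 1.71 Å and Si1-H1 at 1.71 Å at the transition state. For H1 itself, Si2-H1 at the transition state, 1.71 Å, and Si1-H1, 1.71 Å, are about the same. The ends of the path provide an Si1-H1 distance of 1.51 Å at the reactant end of the path, an Si2-H1 distance of 1.49 Å at the product end of the path and an Si2-Si1 distance of 2.35 Å.

Bond orders are Wiberg bond orders in the IAO basis and charges are IAO charges, at B3LYP-D3(BJ)/def2-SVP. How far has each bond come on that measure? Si2-Si1 has made 60% of its change in bond order at the transition state, Si2-H1 has made 55% of its change in bond order and Si1-H1 has made 54% of its change in bond order. Si2-H1 and Si1-H1 are about equally far along at the transition state. On average the three forming and breaking bonds stand at 56% of their change in bond order at the transition state, and this is a central transition state. Along the path the bonds change in one stage, with a synchronicity of 0.97 at the transition state.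

How high is the barrier to this point? Energies are given in free energy (low modes after Grimme, 1 M) at PBE0-D3(BJ)/def2-TZVP//B3LYP-D3(BJ)/def2-SVP in the gas phase and a barrier is counted from the complex of the two partners, unless something else is named. The calculation gives a 4.8 kcal/mol barrier above the complex of the two partners, in free energy (low modes after Grimme, 1 M) at PBE0-D3(BJ)/def2-TZVP//B3LYP-D3(BJ)/def2-SVP in the gas phase.

Which partner gives electrons as the three bonds change? Two pairings of frontier orbitals are open to the partners, and the gap from the HOMO of partner B to the LUMO of partner A at B3LYP-D3(BJ)/def2-SVP, 5.4 eV, is smaller than the gap from the HOMO of partner A to the LUMO of partner B at B3LYP-D3(BJ)/def2-SVP, 7.6 eV. In the charge balance, partner A has taken up 0.12 e of charge at the transition state, and partner B has given up 0.12 e of charge at the transition state.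

What does it cost, in electronic energy, to bend each partner into shape? The electronic distortion energy of partner B at B3LYP-D3(BJ)/def2-SVP in the gas phase, 20.7 kcal/mol, is larger than that of partner A, 1.5 kcal/mol. Set against that cost stands an electronic interaction energy of -18.0 kcal/mol between the two distorted partners at the transition state at B3LYP-D3(BJ)/def2-SVP in the gas phase.

Where does the step end? The path closes with a -40.8 kcal/mol reaction energy between the minima at the two ends of the path, in free energy (low modes after Grimme, 1 M) at PBE0-D3(BJ)/def2-TZVP//B3LYP-D3(BJ)/def2-SVP in the gas phase.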